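In `CS[C:1]1=[C:11](C)[C@:2]2(Cl)[C:3](=O)[O:6][C@H:10]1[CH:5]=[CH:7]2>>O=[C:3]=[O:6].CS[c:1]1[cH:10][cH:5][cH:7][c:2](Cl)[c:11]1C`, the bonds to break are C2-C3 and C10-O6, and no bond forms between atoms that stand apart. The step drawn here, read from left to right, is a retro-Diels-Alder loss of carbon dioxide from the bicyclic adduct of a 2-pyrone and an alkyne. What does the reactant look like? You have two bridgehead atoms, C2 and C10, joined by three bridges of two atoms each: C3 with O6, C1 with C11, and C5 with C7. C2 bears chlorine, and C10 bears hydrogen. C3 carries the carbonyl oxygen, and with O6 it makes up the lactone bridge. C1 bears the methylthio group, C11 bears the methyl group, and C11-C1 and C7-C5 are the two carbon-carbon double bonds as drawn. What is new on the right-hand side? C3 and O6 leave as carbon dioxide, and O6-C3 rises to a double bond. The other six carbons make up a new benzene ring, with C2 bearing chlorine and C10 bearing hydrogen. The geometries come from B3LYP-D3(BJ)/def2-SVP; the barriers, electronic energies in the gas phase, count from the reactant at its lowest located minimum. This step's barrier is 20.2 kcal/mol at M06-2X/def2-TZVP and 19.8 kcal/mol at ωB97M-V/def2-TZVP: it moves by -0.4 kcal/mol. That move has a median of -0.4 kcal/mol in its class (357 steps computed alike) and runs from -0.7 kcal/mol to -0.1 kcal/mol in eight of ten: this step lies inside that span. For a next step of this class computed alike, add the class's median to its barrier at M06-2X/def2-TZVP and allow 0.3 kcal/mol either way for the barrier at ωB97M-V/def2-TZVP: of the steps counted, eight of ten or more bear that out. With nothing added this step's barriers at M06-2X/def2-TZVP and at ωB97M-V/def2-TZVP lie 0.4 kcal/mol apart; the class's median added gives a sum of 19.8 kcal/mol, 0.0 kcal/mol away: within the allowance. This step is itself among the 357 steps counted.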